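Five atoms make up the ring in which the bonds change, and what has to be known first is which atoms they are. The reaction as drawn names them: `N#Cc1ccc([N:6]=[N+:2]=[N-:7])cc1.CO/[CH:9]=[CH:5]/C>>CO[C@H:9]1[N:7]=[N:2][N:6](c2ccc(C#N)cc2)[C@@H:5]1C`. As drawn, from left to right, this step is a 1,3-dipolar cycloaddition of an azide to an alkene. The ring runs through N6, N2 and N7 of the azide, then C9 and C5 of the alkene. N6 carries the benzene ring with its cyano group; C9 carries the methoxy group and C5 the methyl group. Two bonds form, N6-C5 and N7-C9. C5-C9 drops to a single bond, and so does N6-N2.

The drawing settles that much and nothing further. How high is the saddle point between the two ends? In which kind of energy, and counted from where? Does the figure depend on the method, and on the surroundings? And where does the step lead?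

These questions need terms before they need numbers: what follows is electronic energy at ωB97M-V/def2-TZVP on geometries from B3LYP-D3(BJ)/def2-SVP in the gas phase, with each barrier counted from the separated molecules, wherever nothing else is named. With those terms in hand, the saddle point comes out with a 21.8 kcal/mol barrier at ωB97M-V/def2-TZVP//B3LYP-D3(BJ)/def2-SVP in the gas phase, in electronic energy, above the separated molecules.

Is that the one figure for this saddle point? Level after level on the same structures (the saddle point and the minima on both sides, from B3LYP-D3(BJ)/def2-SVP), the barrier in electronic energy above the separated molecules in the gas phase reads 14.8 kcal/mol at B3LYP-D3(BJ)/def2-SVP, 18.0 kcal/mol at B3LYP-D3(BJ)/def2-TZVP, 18.0 kcal/mol at PBE0-D3(BJ)/def2-TZVP, 20.2 kcal/mol at ωB97X-D/6-311+G(d,p) and 21.8 kcal/mol at ωB97M-V/def2-TZVP. How far does each stand from the level that supplied the geometries? In one comparison, from B3LYP-D3(BJ)/def2-SVP to B3LYP-D3(BJ)/def2-TZVP//B3LYP-D3(BJ)/def2-SVP the barrier, counted from the separated molecules, rises by 3.2 kcal/mol; both barriers are in electronic energy in the gas phase. In a further comparison, from B3LYP-D3(BJ)/def2-SVP to PBE0-D3(BJ)/def2-TZVP//B3LYP-D3(BJ)/def2-SVP the barrier, counted from the separated molecules, rises by 3.2 kcal/mol; both barriers are in electronic energy in the gas phase. And in a third, from B3LYP-D3(BJ)/def2-SVP to ωB97X-D/6-311+G(d,p)//B3LYP-D3(BJ)/def2-SVP the barrier, counted from the separated molecules, rises by 5.4 kcal/mol; both barriers are in electronic energy in the gas phase.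

One doubt remains about the surroundings: does a continuum around the reacting molecules move the barrier? Take a first solvent, treated by two models. At B3LYP-D3(BJ)/def2-SVP, in electronic energy, a conductor-like polarizable continuum model of acetonitrile in place of the gas phase moves the barrier, counted from the separated molecules, by 0.7 kcal/mol: the two values count as about the same. With the second model of that solvent, at B3LYP-D3(BJ)/def2-SVP, in electronic energy, the SMD (solvation model based on density) continuum model of acetonitrile in place of the gas phase moves the barrier, counted from the separated molecules, by 0.6 kcal/mol: the two values count as about the same. A second solvent gets the same test. At B3LYP-D3(BJ)/def2-SVP, in electronic energy, a conductor-like polarizable continuum model of toluene in place of the gas phase moves the barrier, counted from the separated molecules, by 0.5 kcal/mol: the two values count as about the same. Its other model completes the set: at B3LYP-D3(BJ)/def2-SVP, in electronic energy, the SMD (solvation model based on density) continuum model of toluene in place of the gas phase moves the barrier, counted from the separated molecules, by 0.8 kcal/mol: the two values count as about the same.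

That leaves the far end of the path, the closed ring. The path ends with a reaction energy of -23.1 kcal/mol at B3LYP-D3(BJ)/def2-SVP in the gas phase, in electronic energy, between the minima at the two ends of the path. The calculation finds a reaction energy of -28.3 kcal/mol at ωB97M-V/def2-TZVP//B3LYP-D3(BJ)/def2-SVP in the gas phase, in electronic energy, between the minima at the two ends of the path.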